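`C[C:2](C)=[S+:1][O-:8].COC[C:6](C(=O)OC)=[CH2:7]`

Ring of five atoms to track: C2, S1 and O8 from one partner, C6 and C7 from the other. The whole step as drawn: `C[C:2](C)=[S+:1][O-:8].COC[C:6](C(=O)OC)=[CH2:7]>>COC[C@:6]1(C(=O)OC)[C:2](C)(C)[S:1][O:8][CH2:7]1`. As drawn, from left to right, this step is a 1,3-dipolar cycloaddition of a sulfine (a thiocarbonyl oxide) to an alkene.

Left side of the arrow. In `C[C:2](C)=[S+:1][O-:8]`, C2 carries two methyl groups and is double-bonded to S1. S1 carries the formal plus charge and is bonded to O8, which carries the formal minus charge. In `[CH2:7]=[C:6](COC)C(=O)OC`, C6 carries the ester group and a methoxymethyl group and is double-bonded to C7, a methylene end.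

Right side of the arrow. In `COC[C@@:6]1(C(=O)OC)[CH2:7][O:8][S:1][C:2]1(C)C` the five-membered ring runs C2, S1, O8, C7, C6 and back to C2, and both formal charges are gone. Two bonds form: C2-C6 joins two carbons that each carry no hydrogen, and O8-C7 joins the oxygen to the methylene end. C2-S1 drops to a single bond, and C6-C7 drops to a single bond. S1 stays bonded to C2 and to O8 on both sides of the arrow, and C7 keeps its two hydrogens. The transition state in the calculation is endo and s-trans, with the methoxycarbonyl group as the reference group on the alkene.

One note on conventions: what follows is electronic energy at B3LYP-D3(BJ)/def2-SVP in the gas phase wherever nothing else is named, with each barrier counted from the complex of the two partners. Also, by bond order is meant the Wiberg bond order in the IAO basis, by charge the IAO charge.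

The atoms to look at are C2 with C6 and O8 with C7: 3% into the stretch of the path in which the bonds change, the electronic energy at B3LYP-D3(BJ)/def2-SVP in the gas phase stands at 6.4 kcal/mol above the complex of the two partners; C2-C6 is 2.98 Å long (bond order 0.03), O8-C7 is 2.38 Å long (0.10).

Where does the transition state lie? The transition state lies at 42% of the stretch of the path in which the bonds change. Judged by how far the bond changes have come, the transition state is central.

How high is the climb to that saddle point? The calculation gives an 18.1 kcal/mol barrier in electronic energy above the complex of the two partners at B3LYP-D3(BJ)/def2-SVP in the gas phase. Beside it stands a 27.0 kcal/mol barrier in electronic energy above the complex of the two partners at ωB97M-V/def2-TZVP//B3LYP-D3(BJ)/def2-SVP in the gas phase. The path runs in one stage.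

Now C2 with C6 and O8 with C7 once more: 96% into the stretch of the path in which the bonds change, the electronic energy at B3LYP-D3(BJ)/def2-SVP in the gas phase stands at 8.2 kcal/mol below the complex of the two partners; C2-C6 is 1.83 Å long (bond order 0.82), O8-C7 is 1.43 Å long (0.95). The point at 96% of that stretch is not the path's end: its energy stands 12.4 kcal/mol above the minimum at the product end of the path. The step carries a reaction energy in electronic energy between the minima at the two ends of the path at B3LYP-D3(BJ)/def2-SVP in the gas phase that comes to -20.6 kcal/mol. A basis as small as def2-SVP describes oxidised sulfur poorly. On the same geometries the more reliable ωB97M-V/def2-TZVP gives this step a reaction energy of -17.7 kcal/mol.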